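Question: for the step `CCC(=O)[C:1]1=[CH:8][O:6][C:5]1(C)C>>CCC(=O)[C:1]([CH:8]=[O:6])=[C:5](C)C`, how high is the barrier at each level of theory on hand, and how far does the number differ from level to level?

Answer: O6-C5 breaks, and no bond forms between atoms that were apart in the reactant. Beside this, O6-C8 rises to a double bond, C1-C5 rises to a double bond, and C8-C1 drops to a single bond. In the reactant, C1, C8, O6 and C5 make up a ring of four atoms, with a double bond between C1 and C8. C1 carries the propanoyl group, C5 carries two methyl groups, and C8 carries one hydrogen. In the product the ring is gone: C8 and O6 form an aldehyde group on C1, and C1 is doubly bonded to C5, which keeps its two methyl groups. The step drawn here, read from left to right, is a four-electron ring opening of a 2H-oxete.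

The structures leave two questions open. How high does the saddle point lie above the reactant, and what energy separates reactant and product? And how far do these numbers differ from one level to another?

The saddle point and the minima on both sides were optimised at B3LYP-D3(BJ)/def2-SVP, and every other level here is a single point on those structures. Unless something else is named, an energy here is an electronic energy at B3LYP-D3(BJ)/def2-SVP in the gas phase, and a barrier is counted from the reactant at its lowest located minimum. For the opening of the ring, the calculation finds a barrier of 19.7 kcal/mol at B3LYP-D3(BJ)/def2-SVP in the gas phase, in electronic energy, above the reactant at its lowest located minimum. The two ends of the step come out with a -16.0 kcal/mol reaction energy at B3LYP-D3(BJ)/def2-SVP in the gas phase, in electronic energy, between the reactant and the product, each at its lowest located minimum.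

Take PBE0-D3(BJ)/def2-SVP next. The saddle point now stands at a barrier of 23.5 kcal/mol at PBE0-D3(BJ)/def2-SVP//B3LYP-D3(BJ)/def2-SVP in the gas phase, in electronic energy, above the reactant at its lowest located minimum. The two ends of the step now show a -11.9 kcal/mol reaction energy at PBE0-D3(BJ)/def2-SVP//B3LYP-D3(BJ)/def2-SVP in the gas phase, in electronic energy, between the reactant and the product, each at its lowest located minimum. From B3LYP-D3(BJ)/def2-SVP to PBE0-D3(BJ)/def2-SVP//B3LYP-D3(BJ)/def2-SVP the barrier, counted from the reactant at its lowest located minimum, rises by 3.8 kcal/mol; both barriers are in electronic energy in the gas phase.

That leaves ωB97X-D/def2-SVP. Single points on the saddle point and the minima yield a barrier of 24.6 kcal/mol at ωB97X-D/def2-SVP//B3LYP-D3(BJ)/def2-SVP in the gas phase, in electronic energy, above the reactant at its lowest located minimum. For reactant and product, the result is a -12.5 kcal/mol reaction energy at ωB97X-D/def2-SVP//B3LYP-D3(BJ)/def2-SVP in the gas phase, in electronic energy, between the reactant and the product, each at its lowest located minimum. From B3LYP-D3(BJ)/def2-SVP to ωB97X-D/def2-SVP//B3LYP-D3(BJ)/def2-SVP the barrier, counted from the reactant at its lowest located minimum, rises by 4.9 kcal/mol; both barriers are in electronic energy in the gas phase.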